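`Cl[C:3]#[N+:4][O-:5].C[CH:6]=[O:8]`

The ring to keep in view at the saddle point holds five reacting atoms, C3, N4, O5, C6 and O8, and they come from this reaction: `Cl[C:3]#[N+:4][O-:5].C[CH:6]=[O:8]>>C[C@H:6]1[O:5][N:4]=[C:3](Cl)[O:8]1`. As drawn, from left to right, this step is a 1,3-dipolar cycloaddition of a nitrile oxide to a carbonyl group.

Reading the left side for my own later use: in `[O-:5][N+:4]#[C:3]Cl`, chlorine sits on C3, C3 is triple-bonded to N4, and N4 carries the formal plus charge with O5, the formal minus, bonded to it. In `C[CH:6]=[O:8]`, C6 bears a methyl group and one hydrogen and is double-bonded to O8. Two bonds form. C3-O8 joins the carbon end of the first molecule to the carbonyl oxygen, and O5-C6 joins its oxygen end to the carbonyl carbon. The C6-O8 link drops to a single bond, and the link between C3 and N4 is drawn triple on the left and double on the right. In the product, chlorine stays on C3 and the methyl group stays on C6.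

The saddle point and the minima on both sides were optimised at B3LYP-D3(BJ)/def2-SVP in the gas phase, and every other level here is a single point on those geometries. Questions to keep open: how high is the barrier at each level, what reaction energy does each level assign, and how far does each single-point barrier lie from the optimising level's barrier?

For the bookkeeping, unless something else is named, an energy here is an electronic energy at B3LYP-D3(BJ)/def2-SVP in the gas phase and a barrier is counted from the separated molecules. The optimising level starts things off with a barrier of 7.2 kcal/mol at B3LYP-D3(BJ)/def2-SVP in the gas phase, in electronic energy, above the separated molecules. The first single-point level yields a barrier of 12.6 kcal/mol at M06-2X/def2-TZVP//B3LYP-D3(BJ)/def2-SVP in the gas phase, in electronic energy, above the separated molecules. The second returns a barrier of 9.0 kcal/mol at PBE0-D3(BJ)/def2-TZVP//B3LYP-D3(BJ)/def2-SVP in the gas phase, in electronic energy, above the separated molecules.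

Now the reaction energies. The optimising level assigns the step a -40.7 kcal/mol reaction energy at B3LYP-D3(BJ)/def2-SVP in the gas phase, in electronic energy, between the separate, relaxed molecules of the two sides. The first single-point level assigns it a -46.8 kcal/mol reaction energy at M06-2X/def2-TZVP//B3LYP-D3(BJ)/def2-SVP in the gas phase, in electronic energy, between the separate, relaxed molecules of the two sides. The second assigns it a -45.4 kcal/mol reaction energy at PBE0-D3(BJ)/def2-TZVP//B3LYP-D3(BJ)/def2-SVP in the gas phase, in electronic energy, between the separate, relaxed molecules of the two sides.

Back to the barrier, this time as shifts, in the same order of levels. With B3LYP-D3(BJ)/def2-SVP as the reference, M06-2X/def2-TZVP//B3LYP-D3(BJ)/def2-SVP gives a barrier, counted from the separated molecules, that is 5.4 kcal/mol higher, in electronic energy in the gas phase. For the remaining level, with B3LYP-D3(BJ)/def2-SVP as the reference, PBE0-D3(BJ)/def2-TZVP//B3LYP-D3(BJ)/def2-SVP gives a barrier, counted from the separated molecules, that is 1.8 kcal/mol higher, in electronic energy in the gas phase.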